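In `CC(=O)c1ccc([C-:3]([CH:1]=[CH2:4])[N+:7](C)=[CH2:6])cc1>>CC(=O)c1ccc([C:3]2=[CH:1][CH2:4][CH2:6][N:7]2C)cc1`, C3 bears an aryl ring that has an acetyl group para to C3, and N7 bears a methyl group. As drawn, from left to right, this step is a 1,5-electrocyclisation of a C-vinyl azomethine ylide.

The reactant is a single open-chain molecule with two formal charges of opposite sign, negative on C3 and positive on N7, and it is neutral overall. The vinyl group on C3 consists of C1 and the methylene end C4. N7 is joined by a double bond to a second methylene end, C6. These two methylene ends, one on the vinyl group and one on the nitrogen, are the reacting termini of the open chain.

The product is likewise a single molecule, an isomer of the reactant, and no atom in it carries a formal charge. The product holds a five-membered ring of one nitrogen atom and four carbon atoms. The one new bond on the product side is C4-C6, which forms between the two methylene carbons. No connection between two atoms is gone on that side, and the remaining changes are changes of drawn bond order. C1-C4 drops to a single bond. N7-C6 drops to a single bond as well. C3-C1 rises to a double bond, and this double bond lies within the new ring. C4 and C6 both have only single bonds in the product. N7 is attached directly to C3, one of the two carbons of that ring double bond.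

Both reaction energies are taken between the reactant and the product, each at its lowest located minimum, the reactant side's energy being taken off the product side's; the geometries, the harmonic frequencies and the energies all come from one level, B3LYP-D3(BJ)/def2-SVP in the gas phase; the class is one in which one molecule becomes another. The correction of this step is +2.0 kcal/mol: its reaction energy is -37.4 kcal/mol in electronic energy and -35.4 kcal/mol with zero-point energy. Every vibration keeps some energy even at absolute zero, its zero-point energy; as many molecules leave as entered, and what changes is how stiff the vibrations are. Class aside, over 14,077 computed steps in which one molecule becomes another, none larger than 26 non-hydrogen atoms, 0.0 kcal/mol is the median correction, and from -0.9 kcal/mol to +1.8 kcal/mol lie four in five; for a step whose class is not counted, that gives: the electronic reaction energy as it stands, margin 1.8 kcal/mol. For the 124 steps counted in this class alone the correction has a median of +2.1 kcal/mol and spans +1.8 kcal/mol to +2.5 kcal/mol in four cases of five; the step told here stands inside that range. Knowing the class sharpens the estimate: add 2.1 kcal/mol to the electronic reaction energy of a further step to reach the one with zero-point energy, margin 0.4 kcal/mol (how far that range reaches from its median); both margins are on the correction between the two kinds of energy, neither on the level's own error. On this step the coarser rule adds nothing: -37.4 kcal/mol against -35.4 kcal/mol computed, 2.0 kcal/mol apart, outside the coarser rule's margin of 1.8 kcal/mol. The class's rule, worked likewise: -37.4 kcal/mol plus 2.1 kcal/mol gives -35.3 kcal/mol, 0.1 kcal/mol from the computed -35.4 kcal/mol, inside the class's margin of 0.4 kcal/mol; on this step the class's rule is the closer of the two.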